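The chloro member is drawn as `Cl/[CH:1]=[CH:5]/[CH2:4][SiH3:2]>>Cl[C@@H:1]([SiH3:2])[CH:5]=[CH2:4]`, and the 4-(trifluoromethyl)phenyl member as `FC(F)(F)c1ccc(/[CH:1]=[CH:5]/[CH2:4][SiH3:2])cc1>>FC(F)(F)c1ccc([C@@H:1]([CH:5]=[CH2:4])[SiH3:2])cc1`. Taken from left to right as drawn, the one reaction is a 1,3-silyl shift of an allylsilane and so is the other.

The single change between the two reactions is the group on C1: a chlorine atom in the chloro member, a 4-(trifluoromethyl)phenyl ring in the 4-(trifluoromethyl)phenyl member. On the left-hand side of each reaction stands an open chain of three carbons, C4, C5 and C1, with the silyl group, whose silicon is Si2, bonded to the methylene carbon C4 and a double bond between C5 and C1. On the right-hand side stands the isomer in which Si2 is bonded to C1 and C4 is a terminal methylene. The bond changes are the same in both members. The Si2-C1 bond is new on the right-hand side, and the Si2-C4 bond is gone. C4-C5 rises to a double bond, and C5-C1 drops to a single bond. The varied group stands on C1, an atom whose bonds change, on both sides of each reaction. In the chloro member the chlorine is itself bonded to C1. In the 4-(trifluoromethyl)phenyl member a ring carbon is bonded to C1, and the trifluoromethyl group sits further off, at the ring position opposite that carbon.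

Neither the level nor the medium changes: each number is a reaction energy at B3LYP-D3(BJ)/def2-SVP in the gas phase; either member's reaction energy is a difference between the reactant and the product, each at its lowest located minimum: right-hand side less left-hand side; lower means more negative or less positive, and a lower member is named only where the two differ by more than 1.0 kcal/mol; reactants and products keep the structures optimised at B3LYP-D3(BJ)/def2-SVP, where their harmonic frequencies are computed as well; the zero-point-corrected energy of a molecule is its electronic energy together with what its harmonic vibrations hold at absolute zero. The chloro member has a reaction energy of 2.3 kcal/mol in electronic energy, the 4-(trifluoromethyl)phenyl member one of 6.5 kcal/mol: the chloro member is lower in reaction energy by 4.2 kcal/mol. For the reaction energy in the zero-point-corrected energy the calculation returns 2.4 kcal/mol for the chloro member and 6.3 kcal/mol for the 4-(trifluoromethyl)phenyl member; the difference comes to 3.9 kcal/mol, and the lower value belongs to the chloro member. The difference, the 4-(trifluoromethyl)phenyl member's reaction energy less the chloro member's, is itself a reaction energy: that of a formal exchange, the 4-(trifluoromethyl)phenyl member's reaction run forwards and the chloro member's run backwards. The step from electronic energy to the zero-point-corrected energy changes the reaction energy of the chloro member by +0.1 kcal/mol and that of the 4-(trifluoromethyl)phenyl member by -0.2 kcal/mol; with its sign, the difference is +4.2 kcal/mol before and +3.9 kcal/mol after the change, 0.3 kcal/mol apart. In this class, where 241 pairs of 183 reactions are counted, one reaction energy shifts by 0.2 kcal/mol and a pair's difference by 0.2 kcal/mol (median sizes); in eight pairs out of ten the difference changes by 0.3 kcal/mol at most; a lower member can be named in electronic energy in 133 pairs: in the zero-point-corrected energy the same member is lower in 120, the other in none, and the call is too close in 13; this pair is part of that count. For one more pair from the class, take the difference in the zero-point-corrected energy to be its value in electronic energy: within 0.3 kcal/mol of that value eight times out of ten; in 120 of the 133 ranked pairs the lower member stays the same; here the difference is no steadier than a single reaction energy, whose median shift is 0.2 kcal/mol against 0.2 kcal/mol; what is measured is the change of the kind of energy, not the error of the harmonic treatment. Held against that rule, this pair's difference changes by 0.3 kcal/mol, within the rule's 0.3 kcal/mol; the ranking is the same both times: the chloro member lies lower in electronic energy and in the zero-point-corrected energy.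

How often such an estimate holds was counted on some computed cases of the class; for further cases it may hold less often.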